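`CC[C:7]#[N+:6][CH2-:5].Clc1cccc([C:9]#[N:3])c1`

An ethyl group sits on C7 and a chlorine-bearing phenyl ring on C9 in the reaction as drawn: `CC[C:7]#[N+:6][CH2-:5].Clc1cccc([C:9]#[N:3])c1>>CC[C:7]1=[N:6][CH2:5][N:3]=[C:9]1c1cccc(Cl)c1`. The step drawn here, read from left to right, is a 1,3-dipolar cycloaddition of a nitrile ylide to a cyano group. The ylide, `[CH2-:5][N+:6]#[C:7]CC`, is a short chain of three atoms. C5 is a methylene end with two hydrogens and a formal negative charge, N6 carries a formal positive charge, and N6 is triple-bonded to C7. The partner, `[N:3]#[C:9]c1cccc(Cl)c1`, has its cyano group, with C9 triple-bonded to N3, on a benzene ring, and the chlorine stands meta to that group. Two bonds form: C7-C9 joins the ethyl-bearing carbon of the ylide to the cyano carbon, and C5-N3 joins the methylene end to the cyano nitrogen. The product, `CC[C:7]1=[N:6][CH2:5][N:3]=[C:9]1c1cccc(Cl)c1`, is a neutral five-membered ring of C7, N6, C5, N3 and C9. In it, C5 is a methylene group between two nitrogens, C7 bears the ethyl group and a double bond to N6, and C9 bears the aryl ring and a double bond to N3.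

Both barriers are electronic energies in the gas phase, counted from the separated molecules, on geometries from B3LYP-D3(BJ)/def2-SVP. The barrier of this step: 10.4 kcal/mol at B3LYP/def2-SVP; 3.8 kcal/mol at B3LYP-D3(BJ)/def2-SVP; the move, -6.6 kcal/mol. Of its class 34 steps are computed alike: for them that move has a median of -6.2 kcal/mol, and eight of ten lie between -8.2 kcal/mol and -5.1 kcal/mol: this step lies inside that span. On a next step computed alike the B3LYP/def2-SVP barrier and the class's median together estimate the barrier that B3LYP-D3(BJ)/def2-SVP would give, allowance 2.0 kcal/mol: eight of ten or more of the counted steps lay inside. Before anything is added, this step's two barriers stand 6.6 kcal/mol apart; after the median is added the sum, 4.2 kcal/mol, stands 0.4 kcal/mol away, within the allowance. The 34 steps counted include this step.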